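Student: In the drawing below, is the middle carbon of the alkyne-amide unit, the one between the carbonyl carbon and the terminal alkyne carbon, most negative at the transition state of the three places?

`N[C:2](=[O:8])[C:9]#[CH:7].C[CH2:5][CH:4]=O>>C[CH2:5][CH:7]=[C:9]=[C:2](N)[O:8][CH:4]=O`

Tutor: The drawing shows a propiolamide, a terminal alkyne joined to a primary amide, and propanal. C5-C7 forms, C4-O8 forms, and C5-C4 breaks; the product as drawn is an allene with an amino group and a formate ester on one end. In the computed step, at the reactant end of the path the two partners lie side by side in one complex.

In e, and in the order reactant end of the path, transition state, product end, the labelled atoms bear these IAO charges, at B3LYP-D3(BJ)/def2-SVP: C5 -0.29, -0.36, -0.22; C4 0.28, 0.33, 0.40; O8 -0.47, -0.38, -0.31; C2 0.43, 0.43, 0.24; C9 -0.10, -0.28, -0.13; C7 -0.15, -0.06, -0.11.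

C9 is the inner alkyne carbon, bonded to the amide carbon on one side and to the terminal alkyne carbon on the other, and in the product it is the central carbon of the allene; at the transition state C9 is more negative than at the reactant end of the path, by 0.18 e, and than at the product end, by 0.15 e. Summed without regard to sign, the charge on the labelled atoms is larger at the transition state than at either end of the path.

Bond by bond, the Wiberg order (IAO basis, at B3LYP-D3(BJ)/def2-SVP) at the reactant end of the path, the transition state, the product end: C5-C7 0.00, 0.38, 1.01; C4-O8 0.00, 0.51, 1.08; C5-C4 1.01, 0.43, 0.00; C2-O8 1.67, 1.36, 0.93; C2-C9 1.01, 1.15, 1.77; C9-C7 2.85, 2.36, 1.93.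

C5-C4 joins the methylene group of the aldehyde to its formyl carbon, and C5-C7 joins that same methylene group to the terminal alkyne carbon; at the transition state C5-C4, which breaks, has gone through 57% of its change in bond order, the most among the bonds that form or break, and C5-C7, which forms, through 38%, the least. In the mode that belongs to the single imaginary frequency of 626i cm-1 at the transition state, C5-C4 and C5-C7 have the largest shares of the stretching of the three forming and breaking bonds: 40% and 38%. Added up over the changing bonds that end at one atom, the Wiberg orders at the reactant end of the path, at the transition state and at the product end come to: C9 (C2-C9 and C9-C7): 3.86, 3.51, 3.70, lowest at the transition state. Lowest at the transition state, by 0.10 or more against both ends, in 95, neither lowest nor highest by that much in 5, highest in 0: that is how the sum of the orders of an atom's changing bonds stands in every 100 labelled atoms, in the steps computed for this set as this one was, that have two or more such bonds and are more negative at the transition state than at either end of the path; C9 is among the 95 with the lowest sum at the transition state.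

With the formyl group passing to the amide oxygen and the ethyl group to the alkyne end, the calculation gives an 81.7 kcal/mol barrier in electronic energy above the separated molecules at ωB97M-V/def2-TZVP//B3LYP-D3(BJ)/def2-SVP in the gas phase.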